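`Fc1c(F)c(F)c([C:9]([CH:6]=[C:4]=[O:2])=[O:8])c(F)c1F.CO[C:1]#[CH:5]>>CO[c:1]1[o:8][c:9](-c2c(F)c(F)c(F)c(F)c2F)[cH:6][c:4](=[O:2])[cH:5]1`

`c1ccc(O[C:9]([CH:6]=[C:4]=[O:2])=[O:8])cc1.CO[C:1]#[CH:5]>>CO[c:1]1[o:8][c:9](Oc2ccccc2)[cH:6][c:4](=[O:2])[cH:5]1`

One class holds both reactions shown: taken from left to right as drawn, either one is a [4+2] cycloaddition of an alpha-oxoketene with an alkyne to a 4H-pyran-4-one.

Same in both reactions: the alkyne on the left, with its methoxy group on C1 and a hydrogen on C5, and the chain of the other partner, with O2 on C4, C4 on C6, C6 on C9 and O8 on C9. On the right, each member has one molecule, built on a six-membered ring with one oxygen in the ring and a ketone oxygen outside it. Ring atoms, in order round the ring: O8, C1, C5, C4, C6, C9, with O2 as the ketone oxygen on C4. Two bonds form, O8-C1 and C4-C5, and they are the same two in both members. Nothing breaks outright as drawn. O8-C9 drops to a single bond, and so does C6-C4. C9-C6 rises to a double bond. C1-C5 is triple on the left, double on the right.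

One group is changed, the one on C9. The pentafluorophenyl member has its fluorinated ring joined to C9 through a ring carbon; the phenoxy member has its group joined to C9 through the phenoxy oxygen. On the left, C9 is the carbonyl carbon; on the right, it is the ring carbon between O8 and C6. The group therefore sits directly on an atom whose bonds change, O8-C9 and C9-C6, and next to O8, one end of the new O8-C1 bond. C4, one end of the new C4-C5 bond, is two bonds from C9, across C6.

Two reaction energies within 1.0 kcal/mol of each other are too close to call; otherwise the more negative one is named as the lower; what is compared throughout is the reaction energy at B3LYP-D3(BJ)/def2-SVP in the gas phase; the four numbers rest on the structures optimised at B3LYP-D3(BJ)/def2-SVP, on which the harmonic frequencies are computed at the same level; a reaction energy is, for both members, the difference between the separate, relaxed molecules of the two sides, left-hand side subtracted from right-hand side; a molecule's zero-point-corrected energy takes in, beside the electronic energy, the energy that its harmonic vibrations keep at absolute zero.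

The pentafluorophenyl member has a reaction energy of -75.9 kcal/mol in electronic energy, the phenoxy member one of -60.6 kcal/mol: the pentafluorophenyl member is lower in reaction energy by 15.3 kcal/mol.

In the zero-point-corrected energy, -70.3 kcal/mol is computed as the reaction energy of the pentafluorophenyl member, -55.6 kcal/mol as that of the phenoxy member, so that the pentafluorophenyl member lies 14.7 kcal/mol lower.

On paper, the phenoxy member's reaction forwards and the pentafluorophenyl member's backwards add up to an exchange, whose energy is the phenoxy member's reaction energy less the pentafluorophenyl member's.

Between electronic energy and the zero-point-corrected energy the shifts in reaction energy are +5.6 kcal/mol for the pentafluorophenyl member, +5.0 kcal/mol for the phenoxy member; with its sign, the difference is +15.3 kcal/mol before and +14.7 kcal/mol after the change, 0.6 kcal/mol apart.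

Within the class (335 counted pairs from 231 reactions), a pair's difference changes by a median of 0.1 kcal/mol, against 5.6 kcal/mol for a reaction energy alone, both as sizes; in eight pairs out of ten the change is 0.3 kcal/mol or less; a lower member is named in electronic energy in 218 pairs; in the zero-point-corrected energy that member stays lower in 215, gives way in none, and the call is too close in 3; the pairs counted for the class include this pair.

On a further pair from this class, no correction is applied: the difference in electronic energy is taken over in the zero-point-corrected energy, and eight times out of ten that misses by 0.3 kcal/mol or less; the lower member stays the lower in 215 of 218 pairs that can be ranked; one reaction energy alone shifts by 5.6 kcal/mol in the median, at least double the 0.1 kcal/mol of a difference; agreement between the two settings is counted; the accuracy of the harmonic treatment is a separate matter.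

Held against that rule, this pair's difference changes by 0.6 kcal/mol, outside the rule's 0.3 kcal/mol; the pentafluorophenyl member stays the lower member, in electronic energy and in the zero-point-corrected energy.

How often such an estimate holds was counted on some computed cases of the class; for further cases it may hold less often.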